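A ketone carbonyl and a primary amide carbonyl sit at the two ends of the reacting chain in `C[C:1](=O)[CH2:2][C@H:4](N)[C:8](N)=O>>N[CH:4]=[CH2:2].C[C:1](=O)[C:8](N)=O`. A class means here the same pattern of bonds that form, break or change their order, between the same elements; its members are steps of two public data sets, computed anew.

The reactant `C[C:1](=O)[CH2:2][C@H:4](N)[C:8](N)=O` is a single open-chain molecule, uncharged as drawn, and its reacting atoms are four carbons in a row. C1 is the ketone carbon: beyond its oxygen it bears a methyl group, and it is joined to the methylene carbon C2. C2 carries two hydrogens and links C1 to C4. C4 is the stereocentre of the molecule, with one hydrogen and an amino group, and it is joined to C8. C8 is the amide carbon, bearing its oxygen and its own amino group. Every bond that changes lies between two of these carbons; the carbon-oxygen and carbon-nitrogen bonds stay as drawn. The C8-C1 bond forms, joining the two carbonyl carbons. The C4-C8 bond breaks, and the C2-C1 bond breaks, which makes one bond formed and two broken. The C4-C2 bond rises to a double bond. At the saddle point the reacting atoms C1, C2, C4 and C8 form a ring of four atoms. One molecule gives two. In `[CH2:2]=[CH:4]N` the new double bond joins C4, which keeps its amino group and hydrogen and is a stereocentre no longer, to C2, now a methylene end. In `CC(=O)C(N)=O` the new bond places the ketone carbon directly on the amide carbon.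

Barriers from the minimum at the reactant end of the path, in electronic energy, in the gas phase, on geometries optimised at B3LYP-D3(BJ)/def2-SVP. +0.8 kcal/mol: by so much this step's barrier moves from M06-2X/def2-TZVP, 65.5 kcal/mol, to ωB97M-V/def2-TZVP, 66.3 kcal/mol. The 413 steps of its class computed alike show +0.6 kcal/mol in the median for that change, eight of ten between -0.9 kcal/mol and +1.7 kcal/mol: this step lies inside that span. Add the class's median to a barrier at M06-2X/def2-TZVP: in eight of ten or more of these steps the sum lay within 1.5 kcal/mol of the barrier at ωB97M-V/def2-TZVP; on a next step of the class allow for as much. This step's own sum, 66.1 kcal/mol, misses its barrier at ωB97M-V/def2-TZVP by 0.2 kcal/mol: within the allowance; taken as it is, the barrier at M06-2X/def2-TZVP misses that at ωB97M-V/def2-TZVP by 0.8 kcal/mol; this step is one of the 413 steps counted.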